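Study notes on one proton step, drawn with labels: `[NH+:5]1(CCCC1)[C@@:11]([O-:9])(OCC(F)(F)F)c1c(-c2ccc(C#N)cc2)nc(NCCNc2ncc(cc2)[N+]([O-])=O)nc1.[nH:1]1[c:8](=[O:4])cccc1>>C1C[N:5](CC1)[C@@:11](OCC(F)(F)F)(c1cnc(nc1-c1ccc(cc1)C#N)NCCNc1ncc(cc1)[N+](=O)[O-])[OH:9].c1cc[n:1][c:8]([OH:4])c1`

The forecaster pictured the pyridone as a two-handed shuttle: N1 would hand H1 to O9, and O4 would take H5 from N5. It reasoned that the charge-separated adduct would be badly destabilised, with a very basic oxygen anion and a very acidic ammonium proton. The forecaster argued that neutralising those charges would drive the step, even after paying for the less favourable tautomer. The forecaster assumed that both contacts between the partners should be short and stretched in the reactants, and it judged the height of the barrier from that.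

Then the two lengths. The forecaster reasoned that the alkoxide would be the stronger driving partner, so N1-H1 should be clearly stretched at the highest point. It thought that losing H1 would make O4 more basic, which would then draw H5 away from N5. N5-H5 should be only modestly stretched from its normal length at that point. The forecaster assumed that the contact with O4 would have lengthened that bond in the reactants.

The change drawn is a proton relay via 2-pyridone that turns a zwitterionic tetrahedral adduct into the neutral one.

My own reading of the drawing, for later: C11 carries O9 with a formal negative charge, N5 with a formal positive charge, and the trifluoroethoxy group. O9-H1 and H5-O4 form; N5-H5 and N1-H1 break. On the product side O9 bears the former H1 and O4 bears the former H5, and neither N5 nor O9 carries a formal charge.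

Now for the numbers.

The coordinates and energies come from OrbMol v2, a neural network potential. Gas-phase electronic energy is meant, measured from the reactant-side minimum, where nothing else is named; at the start of the path the molecules form a single complex.

This step has a barrier of 6.3 kcal/mol. The blind forecast of 3.0 kcal/mol for the barrier proved 3.3 kcal/mol too low. Next comes a -0.2 kcal/mol reaction energy, between the two end minima, the products staying together as one complex. One starting conformer lies behind the barrier.

Geometry now, beginning with the two bonds that form. The optimised structures give O9-H1 of length 1.15 Å in the transition state and O9-H1 measuring 1.00 Å at the product end. On the pyridine side they give H5-O4 measuring 1.42 Å in the transition state and H5-O4 measuring 1.00 Å at the product end of the path. H5-O4 in the transition structure, 1.42 Å, is longer than O9-H1, 1.15 Å.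

Wiberg bond orders were taken from GFN2-xTB. Among the bonds that form, the calculation finds a bond order of 0.51 for O9-H1 at the saddle point and a bond order of 0.25 for H5-O4. Among the bonds that break, it has a bond order of 0.64 for N5-H5 and a bond order of 0.36 for N1-H1. Two other bonds belong in these notes, with a bond order of 1.12 for C11-O9 and a bond order of 1.34 for O4-C8.

Back to the breaking pair, in lengths this time. On the pyridone side the computed structures have N1-H1 measuring 1.04 Å at the path's start and N1-H1 measuring 1.36 Å in the transition structure. The forecast of 1.28 Å for N1-H1 ended up 0.08 Å too short. At N5 the computed structures show N5-H5 at 1.05 Å at the path's reactant end and N5-H5 measuring 1.13 Å at the saddle point. The forecast of 1.13 Å for N5-H5 proved right to the printed digit. The potential approximates ωB97M-V with def2-TZVPD. The energy of the saddle point was lowered by three tenths of a kcal/mol, a shift fitted to DFT on steps of this kind.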